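Student: What does it take to get from the left side to the right side of `[C-:1]#[O+:8].[H]/N=[CH:2]\[OH:3]>>[H]/N=[CH:2]\[C:1](=[O:8])[OH:3]`, and what does the point of no return look like?

Tutor: The forecaster's first thought on seeing the structures was an insertion, with C1 expected to push into the C2-O3 bond. Reading the drawing, two bonds form, C1-C2 and C1-O3, and one breaks, C2-O3. Everything would have to pass through one three-membered arrangement of C1, C2 and O3.

Let us go through the forecaster's reasoning slowly. The forecaster reasoned that C1 would have to act as a nucleophile toward C2 and as an electrophile toward O3 at once. It expected the C2-O3 bond to be strong, since conjugation of the hydroxyl lone pair with the imine should stiffen it. The forecaster expected the imine nitrogen to help C1 approach C2. It expected the hydroxyl oxygen to donate into the empty orbital on C1. Neither feature would remove the cost of a three-centre passage, where two bonds form and one breaks at once. From this the forecaster inferred what the barrier would be.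

The geometry came next. The forecaster reasoned that the large release of energy would keep the transition state from being very late. It reasoned that C2-O3 would have to stretch considerably before C1 could bridge, and that this should keep the transition state from being early. The forecaster pictured C1-C2 as partly made and C2-O3 as partly broken, and it guessed a length for each. That balance should give a transition state in a central position.

Now we can turn to the calculation, and for that we need names. Partner A is `[C-:1]#[O+:8]`, which bears C1 and O8, and partner B is `[H]/N=[CH:2]\[OH:3]`, which bears C2 and O3. The path runs in one stage. The motion across the pass appears as a single imaginary frequency of 621i cm-1.

Take the new bond between the two carbons. As a yardstick, the calculation has a C1-C2 distance of 1.51 Å at the product end of the path. The optimised structure has a C1-C2 distance of 1.57 Å at the transition state. The forecast of 1.95 Å for C1-C2 was 0.38 Å too long.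

Now look at the bond that is being broken. It begins with a C2-O3 distance of 1.35 Å at the reactant end of the path. Then comes a C2-O3 distance of 1.69 Å at the transition state. The forecast of 1.75 Å for C2-O3 was 0.06 Å too long, which counts as a hit.

There remains C1-O3, which forms in the same step. C1-O3 at the transition state, 1.90 Å, is longer than C2-O3, 1.69 Å.

Next, let us ask what the climb costs. Unless something else is named, an energy here is an electronic energy at ωB97M-V/def2-TZVP on geometries from B3LYP-D3(BJ)/def2-SVP in the gas phase, and a barrier is counted from the separated molecules. The cost can be divided between the two molecules and the contact between them. The 0.5 kcal/mol of electronic energy to distort partner A, the 44.3 kcal/mol of electronic energy to distort partner B and the electronic interaction energy of 13.3 kcal/mol between them add up to the barrier of 58.1 kcal/mol in electronic energy above the separated molecules at B3LYP-D3(BJ)/def2-SVP in the gas phase. For the barrier itself, the calculation arrives at a barrier in electronic energy above the separated molecules at ωB97M-V/def2-TZVP//B3LYP-D3(BJ)/def2-SVP in the gas phase that comes to 65.4 kcal/mol. The blind forecast of 62.0 kcal/mol for the barrier in electronic energy above the separated molecules at ωB97M-V/def2-TZVP//B3LYP-D3(BJ)/def2-SVP in the gas phase was 3.4 kcal/mol too low.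

That leaves your second question, the look of the pass, and here we need to follow electrons and bonds. Bond orders are Wiberg bond orders in the IAO basis and charges are IAO charges, at B3LYP-D3(BJ)/def2-SVP. As for the electrons, partner A has given up 0.20 e of charge at the transition state, and partner B has taken up 0.20 e of charge at the transition state. The charge on the inserting carbon runs from 0.21 e on C1 at the reactant end of the path to 0.41 e on C1 at the transition state.

Now the bonds themselves. The computed structure has C1-C2 with a bond order of 0.81, C1-O3 with a bond order of 0.40 and C2-O3 with a bond order of 0.51. Beside them stands C1-O8 with a bond order of 2.21. C1-C2 has covered 85% of the way to its product bond order, while C2-O3 has covered 54% of the way to its product bond order. C1-O3 has covered 36% of the way to its product bond order. Along the path C1-C2 changes before C1-O3. The step carries a synchronicity of 0.77 at the transition state. On average the three forming and breaking bonds stand at 58% of their change in bond order at the transition state. The blind forecast that the transition state would be central holds: this is a central transition state.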